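What bonds change in the step `COC(OC)/C(C)=[C:4]1\[CH2:8][C:2](=O)[O:7]1>>COC(OC)C(C)=[C:4]=[CH2:8].O=[C:2]=[O:7]`, and what barrier does the calculation give for it? The step drawn here, read from left to right, is a loss of carbon dioxide from a 4-alkylidene beta-lactone to an allene. C4 carries a double bond to a carbon outside the ring, and that carbon bears a methyl group and a dimethoxymethyl group. C8, next to C4, is a methylene carbon with two hydrogens. C2, next to C8, is the carbonyl carbon and bears the carbonyl oxygen. O7 is the ring oxygen, bonded to C2 and to C4. These four atoms make up the four-membered ring of the reactant. Two ring bonds break in this step: C8-C2 and O7-C4. C8-C4 rises to a double bond: C4 now bears two double bonds, one to C8 and one to the carbon with the methyl group, and C8 is the methylene end of the allene `C=C=C(C)C(OC)OC`. C2-O7 rises to a double bond: C2 now bears two double bonds to oxygen, in `O=C=O`.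

Gas phase, electronic energies, barriers from the reactant at its lowest located minimum; the geometries come from B3LYP-D3(BJ)/def2-SVP. The barrier of this step: 47.3 kcal/mol at B3LYP/def2-SVP; 46.8 kcal/mol at B3LYP-D3(BJ)/def2-SVP; the move, -0.5 kcal/mol. Over 60 steps of the class, computed alike, that change has a median of -0.8 kcal/mol; its middle eight tenths run from -1.4 kcal/mol to -0.4 kcal/mol: this step lies inside that span. What carries over to a next step computed alike is the barrier at B3LYP/def2-SVP plus the class's median, with an allowance of 0.6 kcal/mol, as an estimate of the barrier at B3LYP-D3(BJ)/def2-SVP: of the steps counted, eight of ten or more bear that out. This step's own barriers, 47.3 kcal/mol at B3LYP/def2-SVP and 46.8 kcal/mol at B3LYP-D3(BJ)/def2-SVP, differ by 0.5 kcal/mol; adding the median gives 46.5 kcal/mol and leaves 0.3 kcal/mol: within the allowance. The 60 steps counted include this step.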